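Start with the groups at the reacting atoms in this drawing: `COc1ccccc1[C:5](=[O:8])[CH2:4][B:3](C)C>>COc1ccccc1[C:5]([O:8][B:3](C)C)=[CH2:4]`. The step drawn here, read from left to right, is a 1,3-shift of boron from carbon to oxygen in an alpha-boryl ketone. What sits at C5 on the left side? This is a ketone carbon, with O8 doubly bonded to it, the methylene carbon C4 on one side and a benzene ring on the other. That ring carries a methoxy group on the ring carbon next to the one bonded to C5. And what do you find at C4? It has two hydrogens and is bonded to B3, and B3 bears two methyl groups, which gives boron three carbon neighbours in the reactant. Now look at the right side. The molecule is a boron enolate: O8 stands between C5 and B3, and C4 is a terminal methylene end, doubly bonded to C5. Which bonds must change to get there? B3-O8 is the new bond on the product side, and B3-C4 is gone. C4-C5 rises to a double bond, and C5-O8 drops to a single bond. Boron's neighbours in the product are two methyl carbons and O8.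

The comparison is of electronic energies in the gas phase; both levels are run on one set of geometries, from B3LYP-D3(BJ)/def2-SVP; reaction energies are differences between the reactant and the product, each at its lowest located minimum. The reaction energy of this step is -15.0 kcal/mol at M06-2X/def2-TZVP, -11.6 kcal/mol at ωB97M-V/def2-TZVP; that is a shift of +3.4 kcal/mol. For this class (68 counted steps), shifts run from +2.5 kcal/mol to +3.6 kcal/mol in eight cases of ten, with a median of +2.8 kcal/mol; this step, one of those counted, lies inside that span. For a further step in this class, the estimate of the reaction energy at ωB97M-V/def2-TZVP is the value at M06-2X/def2-TZVP plus 2.8 kcal/mol, allowing 0.8 kcal/mol, as far as that span reaches from the median; such a margin covers the move from one level to the other and says nothing of the error left at the second. This step by the rule: -15.0 kcal/mol plus 2.8 kcal/mol comes to -12.2 kcal/mol, against -11.6 kcal/mol at ωB97M-V/def2-TZVP, 0.6 kcal/mol away, inside the margin.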